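`C/[CH:3]=[CH:4]\[CH2:5][O:7]/[CH:6]=[CH:2]/c1ccc(C(F)(F)F)cc1`

What is the barrier of the step below, how long are C2-C3 and O7-C5 at its transition state, and where along the path does that transition state stand? The forecaster could see the structures, the bonds that change, the level, the medium and what was asked; it could see no number of the calculation. The reaction as drawn is `C/[CH:3]=[CH:4]\[CH2:5][O:7]/[CH:6]=[CH:2]/c1ccc(C(F)(F)F)cc1>>C[C@H:3]([CH:4]=[CH2:5])[C@@H:2](c1ccc(C(F)(F)F)cc1)[CH:6]=[O:7]`. As drawn, from left to right, this step is a Claisen-type [3,3]-sigmatropic rearrangement of an allyl vinyl or allyl aryl ether, sulfide or amine. Read from left to right, O7 links C5 to C6, C2 carries the aryl ring with its trifluoromethyl group, and C3 carries the methyl group. C2-C3 forms and O7-C5 breaks. C6-O7 rises to a double bond, C5-C4 rises to a double bond, C2-C6 drops to a single bond and C4-C3 drops to a single bond.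

The forecaster reasoned that the bonds would shift in a single concerted move across a six-membered cyclic array. The forecaster reasoned that the electron-poor aryl ring on C2 could still spread the partial radical or anionic character arising there. The forecaster expected that effect to put the barrier somewhat below that of an unsubstituted allyl vinyl ether. The methyl group on C3 was thought to be forced into a pseudoaxial position in the chair. That position should cost something and offset part of the gain. A figure for the barrier would then come from weighing these two effects. For O7-C5 the forecaster expected only a moderate stretch from a normal ether bond. For C2-C3 the forecaster expected a bond that would still be long. The forecaster reasoned that aryl conjugation at C2 and the substituent on C3 should both favour a looser arrangement. The forecaster pictured partial bonds of like order on both sides and concluded that the transition state would be central.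

How high is the climb? For the energies, unless something else is named, barriers are counted from the reactant at its lowest located minimum and given in electronic energy, in the gas phase, at ωB97M-V/def2-TZVP//B3LYP-D3(BJ)/def2-SVP. The calculation gives a 31.2 kcal/mol barrier in electronic energy above the reactant at its lowest located minimum at ωB97M-V/def2-TZVP//B3LYP-D3(BJ)/def2-SVP in the gas phase. The blind forecast of 24.0 kcal/mol for the barrier in electronic energy above the reactant at its lowest located minimum at ωB97M-V/def2-TZVP//B3LYP-D3(BJ)/def2-SVP in the gas phase lies 7.2 kcal/mol under the calculated value. For the step as a whole, the optimised structures yield a reaction energy that comes to -14.6 kcal/mol in electronic energy between the reactant and the product, each at its lowest located minimum at ωB97M-V/def2-TZVP//B3LYP-D3(BJ)/def2-SVP in the gas phase.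

What do the two bonds look like at the saddle point? There the reacting atoms form a ring of six atoms in a chair, and the structure has a single imaginary frequency of 347i cm-1. O7-C5 makes up 63% of the stretching of the two forming and breaking bonds in the imaginary mode. For the forming bond the yardstick lies at the product end of the path, C2-C3 measuring 1.58 Å at the product end of the path, and the saddle point has C2-C3 measuring 2.47 Å at the transition state. The forecast of 2.28 Å for C2-C3 is 0.19 Å shorter than the calculated value. Next comes the breaking bond: the path opens with O7-C5 measuring 1.43 Å at the reactant end of the path and reaches O7-C5 measuring 2.02 Å at the transition state. The forecast of 1.93 Å for O7-C5 is 0.09 Å shorter than the calculated value and counts as a hit.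

How far has each bond come at that point? On this question, bond orders are Wiberg bond orders in the IAO basis and charges are IAO charges, at B3LYP-D3(BJ)/def2-SVP. The optimised saddle point has a bond order of 0.24 for C2-C3 at the transition state and a bond order of 0.35 for O7-C5. C2-C3 stands at 26% of its change in bond order, and O7-C5 stands at 62% of its change in bond order. At the transition state, O7-C5 is further along than C2-C3. On average the two forming and breaking bonds stand at 44% of their change in bond order at the transition state, with a synchronicity of 0.59 at the transition state. The blind forecast that the transition state would be central holds: this is a central transition state.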